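Notes to self, groups around the reacting atoms first. The reaction as drawn is `Cl[C:9]1=[CH:6][CH2:11][CH2:13][CH:7]=[CH:12]1.N#C/[CH:2]=[CH:1]\C#N>>Cl[c:9]1[cH:6][cH:11][cH:13][cH:7][cH:12]1.N#C[CH2:2][CH2:1]C#N`. On the alkene, C1 and C2 each carry a cyano group and one hydrogen. The other molecule has a ring of six atoms. In that ring, C11 and C13 are neighbours, and each is drawn with two hydrogens; the ones that travel are H11 on C11 and H13 on C13. The chlorine sits on C9, which is joined to C6, and C6 is joined to C11. C9-C6 and C7-C12 are the two double bonds drawn in the ring.

The step drawn here, read from left to right, is a transfer of two hydrogens from a dihydroarene to an alkene, drawn as one step. Partner A is `Cl[C:9]1=[CH:6][CH2:11][CH2:13][CH:7]=[CH:12]1`, which bears H13, H11, C6, C7, C9, C11, C12 and C13, and partner B is `N#C/[CH:2]=[CH:1]\C#N`, which bears C1 and C2.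

Bookkeeping: H11-C2 and H13-C1 form, while H11-C11 and C13-H13 break. C2-C1 drops to a single bond. What is open? Do the two hydrogens move as a pair, or does one go ahead of the other? How far has each bond come at the saddle point, and which end of the path is it nearer?

Start with the geometry: the transition state has 1.47 Å for H11-C2 and 1.50 Å for H13-C1 and 1.30 Å for H11-C11 and 1.28 Å for C13-H13 at the transition state. Now for how far each bond has come. Bond orders are Wiberg bond orders in the IAO basis, at B3LYP-D3(BJ)/def2-SVP. The bond order of H11-C2 at the transition state, 0.37, and that of H13-C1, 0.34, are about the same, and the bond order of H11-C11 at the transition state, 0.54, and that of C13-H13, 0.56, are about the same. Along the path H11-C11 and C13-H13 change together, and along the path H11-C2 and H13-C1 change together. For the pair as a whole, the calculation finds a synchronicity of 0.98 at the transition state, and the path runs in one stage. And the position on the path? On average the four forming and breaking bonds stand at 40% of their change in bond order at the transition state, and the transition state is early. The old double bonds are also still visible there: the alkene carbons show a C2-C1 bond order of 1.28 at the transition state, and the ring has a C9-C6 bond order of 1.62.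

Next, the energies. Energies are given in electronic energy with zero-point energy at PBE0-D3(BJ)/def2-TZVP//B3LYP-D3(BJ)/def2-SVP in the gas phase, unless something else is named, and a barrier is counted from the complex of the two partners. How high is the pass? The calculation gives a 22.9 kcal/mol barrier in electronic energy with zero-point energy above the complex of the two partners at PBE0-D3(BJ)/def2-TZVP//B3LYP-D3(BJ)/def2-SVP in the gas phase. What does it cost to bend each partner into its transition-state shape? The electronic distortion energy of partner A at B3LYP-D3(BJ)/def2-SVP in the gas phase, 32.4 kcal/mol, is larger than that of partner B, 12.4 kcal/mol. Where does the step end? It ends with a reaction energy of -37.7 kcal/mol in electronic energy with zero-point energy between the minima at the two ends of the path at PBE0-D3(BJ)/def2-TZVP//B3LYP-D3(BJ)/def2-SVP in the gas phase. On the same geometries the more reliable ωB97M-V/def2-TZVP puts this step's barrier about 12 kcal/mol higher than PBE0-D3(BJ)/def2-TZVP does.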